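`CO[C:6]1=[C:3](C(C)=O)[C@@H:1]2CC[C@H:9]1[C:5]2=[O:2]`

Start with what you can read off the drawing. C5 is a carbonyl carbon, double bonded to O2, and it forms a bridge of one atom between two ring carbons, C1 and C9. C1 and C9 each carry one hydrogen. C1 is bonded to C3, which bears an acetyl group. C9 is bonded to C6, which bears a methoxy group. C3 and C6 are joined by a double bond, and the other link between C1 and C9 is a chain of two methylene groups.

The reaction as drawn runs like this: `CO[C:6]1=[C:3](C(C)=O)[C@@H:1]2CC[C@H:9]1[C:5]2=[O:2]>>CO[C:6]1=[CH:9]CC[CH:1]=[C:3]1C(C)=O.[C-:5]#[O+:2]`.

As drawn, from left to right, this step is a cheletropic loss of carbon monoxide from a cyclic ketone to a diene.

Which bonds change? Compare the two sides of the drawing. C1-C5 breaks and C9-C5 breaks, so C5 leaves with O2 as carbon monoxide. C5-O2 rises to a triple bond. C1-C3 rises to a double bond, and so does C6-C9, while C3-C6 drops to a single bond. The ring that remains has two double bonds, with the acetyl group still on C3 and the methoxy group still on C6.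

What should you expect from the drawing alone? Take the reasoning of a forecaster who saw these structures and none of the numbers. The forecaster reasoned that a single transition state should lead from reactant to products, with no intermediate and no hidden second event. The forecaster reasoned that C1-C5 should lead and C9-C5 should follow. Loosening C1-C5 ahead of C9-C5 would let C1 carry some positive character. That character would spread through the double bond onto C6, where the methoxy group could stabilise it. The acetyl group on C3 should stabilise the complementary charge distribution as C9-C5 gives way. The forecaster judged that the transition state should be central, since both bonds would have to stretch before the ring could flatten. The forecaster reasoned that the conjugation gained should ease the climb, and that the groups on the double bond should weaken the bridge in advance. Losing the one-atom bridge should help as well.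

Keep those thoughts in mind, and now to the path itself. Unless something else is named, an energy here is an electronic energy at B3LYP-D3(BJ)/def2-SVP in the gas phase, and a barrier is counted from the minimum at the reactant end of the path. By bond order is meant the Wiberg bond order in the IAO basis.

What is there to look at on the way? The two bonds at C5, each with its length and bond order, and the energy beside them. Take a point on the climb: 23% into the stretch of the path in which the bonds change, the electronic energy at B3LYP-D3(BJ)/def2-SVP in the gas phase stands at 20.9 kcal/mol above the minimum at the reactant end of the path; C1-C5 is 1.58 Å long (bond order 0.90), C9-C5 is 1.99 Å long (0.60).

Where does the summit come? The transition state lies at 57% of the stretch of the path in which the bonds change. What do the two bonds at C5 look like at that summit? 57% into the stretch of the path in which the bonds change, the electronic energy at B3LYP-D3(BJ)/def2-SVP in the gas phase stands at 35.7 kcal/mol above the minimum at the reactant end of the path; C1-C5 is 1.97 Å long (bond order 0.46), C9-C5 is 2.32 Å long (0.27). The same summit gives a barrier in electronic energy above the minimum at the reactant end of the path at B3LYP-D3(BJ)/def2-SVP in the gas phase that comes to 35.7 kcal/mol. Beside it stands a barrier in electronic energy above the minimum at the reactant end of the path at ωB97M-V/def2-TZVP//B3LYP-D3(BJ)/def2-SVP in the gas phase that comes to 38.8 kcal/mol.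

Now the height itself: the blind forecast of 26.0 kcal/mol for the barrier in electronic energy above the minimum at the reactant end of the path at B3LYP-D3(BJ)/def2-SVP in the gas phase came out 9.7 kcal/mol too low. Judge the place of the summit next. The blind forecast that the transition state would be central does not hold: judged by how far the bond changes have come, the transition state is late.

Do the two bonds go together, or one after the other? Take them one at a time. C9-C5 reaches half of its change at 39% of the stretch of the path in which the bonds change, and C1-C5 reaches half of its change at 57% of that stretch. And at the summit? C9-C5 is further along than C1-C5 at the transition state. On the sequence of the two bonds, the blind forecast that C1-C5 would change before C9-C5 along the path does not hold: along the path C1-C5 lags behind C9-C5.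

Is there any stop along the way? The forecast that the path would run in one stage holds: the path runs in one stage.

Now go past the summit and look at the two bonds at C5 once more: 98% into the stretch of the path in which the bonds change, the electronic energy at B3LYP-D3(BJ)/def2-SVP in the gas phase stands at 21.9 kcal/mol above the minimum at the reactant end of the path; C1-C5 is 2.52 Å long (bond order 0.07), C9-C5 is 2.73 Å long (0.05). The point at 98% of that stretch is not the path's end: its energy stands 12.0 kcal/mol above the minimum at the product end of the path. The calculation gives a reaction energy in electronic energy between the minima at the two ends of the path at B3LYP-D3(BJ)/def2-SVP in the gas phase that comes to 9.9 kcal/mol.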